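For the step `Cc1c(NC(=O)CC[N@H+:7](C2CCCC2)[C@@:3](Oc2ccccc2)(OC(C)(C)C)[O-:2])c[nH]c1/C=C1\C(=O)Nc2ccc(F)cc21.c1cc[c:1](=[O:10])[nH:9]c1>>c1[nH]c(/C=C2/c3c(NC2=O)ccc(c3)F)c(c1NC(=O)CC[N:7]([C@:3]([OH:2])(OC(C)(C)C)Oc1ccccc1)C1CCCC1)C.c1c[c:1]([n:9]cc1)[OH:10]`, how high is the barrier, and where do the two moving protons stand at the saddle point?

On seeing these structures the forecaster thought that the pyridone would act as a two-handed shuttle across the charged adduct. Look at what is drawn. In the substrate N7 carries H7 and a positive charge, O2 carries a negative charge, and both are bonded to C3. The pyridone carries H9 on N9, and O10 sits on C1 as a carbonyl oxygen. On the product side O2-H9 and H7-O10 form, while N7-H7 and N9-H9 break. There N7 is a neutral amine nitrogen, O2 is a hydroxyl oxygen, and the pyridone has become a pyridine bearing a hydroxyl group at C1. What happens here is a proton relay by way of 2-pyridone which converts a zwitterionic tetrahedral adduct into the neutral form.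

The forecaster reasoned that in the gas phase nothing would stabilise the separated charges. It argued that the alkoxide should be far more basic than the pyridone nitrogen, and that the ammonium should be a strong acid. The forecaster concluded that both transfers should be strongly downhill, even after paying for what it mistook for the less favoured tautomer (in the gas phase the hydroxypyridine is slightly more stable than the pyridone). It expected the loss of charge separation to dominate the energy and to set the height of the barrier. The two protons were expected to differ. The forecaster reasoned that the naked alkoxide should be the strongest driving partner, so H9 should move first. It reasoned that O10 would gain basicity only as N9 lost its proton, so H7 should lag, closer to N7.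

Now for the calculation. The neural network potential OrbMol v2 yielded both geometries and energies. The measure is gas-phase free energy (1 atm, 298 K, Grimme's treatment of low modes), from the reactant-side minimum; at the start of the path the molecules lie together as a single complex.

For this step the computation shows a barrier that comes to 4.2 kcal/mol. The blind guess of 3.0 kcal/mol for the barrier ended up 1.2 kcal/mol too low. One conformer and arrangement of the partners was followed, and a lower one is not ruled out.

Next come the bonds to hydrogen. The reactant has N9-H9 of length 1.04 Å at the reactant end, the bond that holds H9, and N7-H7 at 1.04 Å at the reactant end, the bond that holds H7.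

Take H9 first. The saddle point has O2-H9 of length 1.04 Å in the transition structure. The forecast of 1.22 Å for O2-H9 lay 0.18 Å too long. The bond to N9 in that same picture shows N9-H9 of length 1.57 Å in the transition state. GFN2-xTB gave the bond orders, of Wiberg's kind. On that measure the saddle point has an O2-H9 bond order of 0.68 at the transition state and an N9-H9 bond order of 0.17. The product has an O2-H9 distance of 1.00 Å at the product end.

Now turn to H7, which sits on N7 in the reactant. The saddle point holds N7-H7 at 1.20 Å at the saddle, with an N7-H7 bond order of 0.53. The carbonyl end of the pyridone shows an O10-C1 bond order of 1.30, alongside a C3-O2 bond order of 1.07. The new bond to H7 has an H7-O10 bond order of 0.34. The product has an H7-O10 distance of 1.00 Å at the product end of the path. At the saddle point itself the computed structure has H7-O10 measuring 1.31 Å in the transition state. The forecast of 1.45 Å for H7-O10 turned out 0.14 Å too long. The potential approximates ωB97M-V in def2-TZVPD. A fit to DFT on like steps lowered the energy of the saddle point by three tenths of a kcal/mol.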